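`[H]/N=[C:7](\[C:4](O)=[CH:9]/N)[CH2:8]C`

Question: how does the ethyl carbon C8 travel from C7 to C9 in `[H]/N=[C:7](\[C:4](O)=[CH:9]/N)[CH2:8]C`, where on the path does the transition state lie, and how high is the barrier?

Start with what the drawing shows. C7 is the carbon of an imine: it carries a double bond to a nitrogen that bears one hydrogen, a single bond to C4, and a single bond to C8, the methylene carbon of an ethyl group. C4 bears a hydroxyl group and is doubly bonded to C9. C9 carries one hydrogen and an amino group. In the product `C[CH2:8][CH:9](N)[C:4](O)=[C:7]=N` the ethyl group sits on C9, which has four single bonds, and C7 stands in the middle of a cumulated unit between C4 and nitrogen. The bond C8-C7 breaks and the bond C8-C9 forms. C4-C9 drops to a single bond and C4-C7 rises to a double bond. With C4 as the atom that is passed, the reacting atoms C7, C4, C9 and C8 make up a ring of four atoms at the transition state.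

What would one expect from the structures alone? The forecaster reasoned that this is a shift of a saturated carbon across three carbons, with no lone pair on the migrating atom to assist. It thought that such a shift should be poorly allowed thermally, and that the neighbouring hydroxyl, amino and imine groups could not pay for breaking a strong carbon-carbon bond. The forecaster judged the cumulated product to be less stable than the conjugated reactant, so the transition state should look like the product. The forecaster expected the old bond to C7 to lengthen ahead of the making of the new bond to C9, yet in a single passage with no intermediate. The forecaster concluded that the barrier would be very high.

Now the path itself. On conventions, what follows is electronic energy at B3LYP-D3(BJ)/def2-SVP in the gas phase wherever nothing else is named, with each barrier counted from the minimum at the reactant end of the path, and the bond orders are of Wiberg's kind, in the IAO basis.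

The place to look at is the top, where C8 hangs between its two partners: at 43% of the stretch of the path in which the bonds change the electronic energy at B3LYP-D3(BJ)/def2-SVP in the gas phase is 93.6 kcal/mol above the minimum at the reactant end of the path, with C8-C9 at 2.33 Å (bond order 0.32), C8-C7 at 2.14 Å (0.41). The position of the transition state: the blind forecast that the transition state would be late does not hold: judged by how far the bond changes have come, the transition state is central.

Next, look at C8 on the product side of the summit, and at what remains of its tie to C7: at 75% of the stretch of the path in which the bonds change the electronic energy at B3LYP-D3(BJ)/def2-SVP in the gas phase is 73.0 kcal/mol above the minimum at the reactant end of the path, with C8-C9 at 2.04 Å (bond order 0.74), C8-C7 at 2.40 Å (0.07).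

Do the two bonds of C8 change one after the other? On that question, the blind forecast that C8-C7 would change before C8-C9 along the path has the numbers leaning in its favour: they put the breaking of C8-C7 ahead, though not by enough on every measure for a firm call. The forecast that the path would run in one stage holds: the path has a single stage.

Finally the height. The climb comes out as a barrier of 93.6 kcal/mol in electronic energy above the minimum at the reactant end of the path at B3LYP-D3(BJ)/def2-SVP in the gas phase. A single-point energy on the same geometry yields a barrier of 97.8 kcal/mol in electronic energy above the minimum at the reactant end of the path at ωB97M-V/def2-TZVP//B3LYP-D3(BJ)/def2-SVP in the gas phase. As for the number, the blind forecast of 60.0 kcal/mol for the barrier in electronic energy above the minimum at the reactant end of the path at B3LYP-D3(BJ)/def2-SVP in the gas phase was 33.6 kcal/mol too low.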